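`CCC[C@@:4]1(CC)[CH2:7][C:3](=O)[O:1]1>>CCC[C:4](CC)=[CH2:7].O=[C:3]=[O:1]`

`CC[C@@:4]1(c2cc(F)cc(F)c2)[CH2:7][C:3](=O)[O:1]1>>CC[C:4](c1cc(F)cc(F)c1)=[CH2:7].O=[C:3]=[O:1]`

The two reactions drawn here belong to one class: read from left to right, each is a loss of carbon dioxide from a beta-lactone ([2+2] cycloreversion to an alkene).

Same in both: the propyl member and the 3,5-difluorophenyl member each start from a four-membered ring of O1, C3, C7 and C4. C3 is the lactone carbonyl carbon, carrying its exocyclic oxygen and bonded to the ring oxygen O1 and to C7. C7 is a methylene carbon between C3 and C4. C4 is the quaternary ring carbon, bonded to O1 and C7, and it carries an ethyl group in both molecules. Two bonds break, C7-C3 and C4-O1, and no new pair of atoms gets bonded. C7-C4 rises to a double bond. O1-C3 rises to a double bond.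

The changed group is the fourth substituent on C4. In the propyl member it is an unbranched chain of three carbons. In the 3,5-difluorophenyl member it is a benzene ring with fluorine on both meta positions, joined to C4 through a ring carbon. Either way the group stands directly on C4, an atom of the breaking C4-O1 bond and of the new double bond. Each reaction gives carbon dioxide, made of C3, O1 and the exocyclic oxygen, and a terminal alkene with C7 as its methylene end and C4 bearing the ethyl group and the member's varied group.

A barrier means, for both members, the height above the reactant at its lowest located minimum; gaps of 1.0 kcal/mol or less are left uncalled; both kinds of energy are computed on one set of geometries, optimised at B3LYP-D3(BJ)/def2-SVP, with the harmonic frequencies from there; every barrier below is computed at B3LYP-D3(BJ)/def2-SVP in the gas phase; a zero-point-corrected energy holds the electronic energy and the zero-point energy of the harmonic vibrations.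

The propyl member's barrier stands at 32.6 kcal/mol and the 3,5-difluorophenyl member's at 34.0 kcal/mol in electronic energy: the propyl member has the lower barrier, by 1.4 kcal/mol.

For the propyl member the barrier in the zero-point-corrected energy is 30.2 kcal/mol, for the 3,5-difluorophenyl member it is 31.8 kcal/mol: the two lie 1.6 kcal/mol apart, and the propyl member has the lower barrier.

From electronic energy to the zero-point-corrected energy the propyl member's barrier moves by -2.4 kcal/mol and the 3,5-difluorophenyl member's by -2.2 kcal/mol; the gap between the two, counted as the 3,5-difluorophenyl member's barrier less the propyl member's, changes from +1.4 kcal/mol to +1.6 kcal/mol, by 0.2 kcal/mol.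

Taking the counted pairs of the class together, 196 pairs of 106 reactions, the sizes of the moves have these medians: 2.5 kcal/mol for a barrier, 0.2 kcal/mol for a gap; for eight of ten gaps the move is 0.3 kcal/mol or less; the order that is called in electronic energy, in 151 pairs, stands in the zero-point-corrected energy in 145, is turned round in none and is too close to call in 6; this pair is one of those counted.

If a further pair of this class is in question, what the gap is in electronic energy serves as the estimate in the zero-point-corrected energy, and eight of ten stay within 0.3 kcal/mol of that; against a gap's 0.2 kcal/mol, a barrier's own median move is 2.5 kcal/mol: twice as much or more; these numbers are on the change of the kind of energy alone, not on how true the harmonic treatment is.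

This pair's own move of the gap, 0.2 kcal/mol, lies within the 0.3 kcal/mol that covers eight cases of ten; the propyl member has the lower barrier in electronic energy and in the zero-point-corrected energy alike: the order holds.

How often such an estimate holds was counted on some computed cases of the class; for further cases it may hold less often.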